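The bonds you have to make and break can be read straight from `[CH:1]#[N+:6][NH-:3].Fc1ccc([C:5]#[CH:9])cc1>>Fc1ccc(-[c:5]2[cH:1][n:6][nH:3][cH:9]2)cc1`: C1-C5 and N3-C9 form, and no bond breaks outright.

What are the two partners? You are looking at a nitrile imine and a terminal alkyne. In the nitrile imine, `[CH:1]#[N+:6][NH-:3]`, C1 carries one hydrogen and is joined to N6 by a triple bond, N6 bears the formal plus charge, and N3 carries one hydrogen and the formal minus charge. In the alkyne, `[CH:9]#[C:5]c1ccc(F)cc1`, C5 carries the fluorophenyl ring, C9 carries the terminal hydrogen, and the two carbons are joined by a triple bond.

Which end goes to which? Look at the product, `Fc1ccc(-[c:5]2[cH:1][n:6][nH:3][cH:9]2)cc1`: C1 is bonded to C5, and N3 is bonded to C9. C5, with its fluorophenyl ring, therefore stands between C1 and C9. Walk round the new ring: C1, N6, N3, C9, C5, and back to C1. That makes a five-membered ring, a pyrazole, and the fluorine stays untouched at the para position of the outer ring.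

What becomes of the triple bonds? C1-N6 and C5-C9 are drawn as triple bonds on the left; on the right each is a bond of the pyrazole ring, and neither is triple any more. N6-N3 stands on both sides of the arrow and stays in the ring. Does any hydrogen move? No: C1, N3 and C9 each keep their hydrogen, so the whole change lies in the bonds among these five ring atoms. And the formal charges? The product as drawn carries none.

How high is the barrier to all this?

Energies are electronic, at B3LYP-D3(BJ)/def2-SVP; the barrier is counted from the complex of the two partners; each number in a solvent rests on single points at the gas-phase geometries and is set against the gas phase; 0.5 kcal/mol or less counts as about the same.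

The saddle point in question has the reacting atoms C1, N6, N3, C9 and C5 in a ring of five.

For this step the calculation gives a barrier of 11.6 kcal/mol in the gas phase.

In acetonitrile the conductor-like model raises the barrier by 0.7 kcal/mol and SMD raises it by 0.5 kcal/mol: the second counts as about the same as in the gas phase.

In toluene the conductor-like model raises the barrier by 0.4 kcal/mol and SMD raises it by 0.3 kcal/mol: both count as about the same as in the gas phase.

Between the two solvents in the conductor-like model the barrier differs by 0.3 kcal/mol, which counts as about the same.

Charges are IAO charges.

The labelled atoms are C1, N6 and N3 of the nitrile imine and C5 and C9 of the alkyne; at them C1-C5 and N3-C9 form, and N6-N3, C1-N6 and C5-C9 are the bonds whose bond order changes.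

The labelled atoms bear 0.19 e less charge, whatever its sign, at the transition state than at the reactant end of the path.

Take 100 steps computed alike whose labelled atoms bear over 0.10 e less charge, signs aside, at the transition state: acetonitrile in the conductor-like model lowers the barrier in 31 of them, leaves it about the same in 36 and raises it in 33; this step is among the 33 with the higher barrier; in SMD acetonitrile leaves this step's barrier about the same.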